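The question is which bonds change in the step `COC(=O)[C:6]1=[C:2](c2ccccc2Cl)[N:4](C)[C:8](=[O:10])[C:1]1=[O:7]>>COC(=O)[C:6](/[C:2](c1ccccc1Cl)=[N:4]/C)=[C:1]=[O:7].[C-:8]#[O+:10]` and how high its barrier is.

N4-C8 and C8-C1 have to break, in the same step, and no bond has to be made between atoms that start apart. Both of these bonds end at C8, the ring carbon that carries O10. The reactant `COC(=O)[C:6]1=[C:2](c2ccccc2Cl)[N:4](C)[C:8](=[O:10])[C:1]1=[O:7]` is drawn as a ring of five atoms: C1, C6, C2, N4 and C8. C6 carries the methyl ester group, C2 the ortho-chlorophenyl group and N4 a methyl group, while C1 and C8 are carbonyl carbons, with O7 on C1 and O10 on C8. C6 and C2 share the one carbon-carbon double bond of the ring.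

Cutting C8 out at both of its ring bonds opens the ring and releases C8 and O10 as one unit, carbon monoxide, `[C-:8]#[O+:10]`. C8-O10, a double bond in the reactant, is a triple bond in that product. What stays behind is the open chain of N4, C2, C6 and C1, and the valences along it can be counted atom by atom. The break at N4 leaves that nitrogen with one open valence, and N4-C2 rises to a double bond. C2 then holds five bonds unless C6-C2 drops to a single bond, and this is what the product shows. That frees one valence at C6, and the break at C1 has left one open there as well. C1-C6 rises to a double bond. Every atom of the chain now has its full count of bonds, and the chain is the product `C/[N:4]=[C:2](/[C:6](=[C:1]=[O:7])C(=O)OC)c1ccccc1Cl`, with an imine at C2 and N4 and a ketene at C6, C1 and O7.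

Each number in a solvent rests on single points at the gas-phase geometries, in electronic energy at B3LYP-D3(BJ)/def2-SVP, and is set against the gas phase; the barrier is counted from the minimum at the reactant end of the path; up to 0.5 kcal/mol counts as about the same. For the loss of C8 and O10 from the ring, the calculation finds a barrier of 45.7 kcal/mol in the gas phase. Acetonitrile raises the barrier by 5.4 kcal/mol in the conductor-like model and raises it by 6.7 kcal/mol in SMD. Toluene raises the barrier by 2.9 kcal/mol in the conductor-like model and raises it by 4.4 kcal/mol in SMD. Acetonitrile leaves the barrier 2.5 kcal/mol above where toluene leaves it, both in the conductor-like model. The charges are IAO charges. The labelled atoms are the five ring atoms C1, C2, C6, C8 and N4 with the two oxygens O7 and O10; at them N4-C8 and C8-C1 break, while N4-C2, C8-O10, C1-C6 and C6-C2 change their bond order, and C1-O7, drawn as a double bond on both sides, changes only in its computed order. The labelled atoms bear 0.15 e less charge, whatever its sign, at the transition state than at the reactant end of the path. In every 100 steps computed alike whose labelled atoms bear over 0.10 e less charge, signs aside, at the transition state, acetonitrile in the conductor-like model lowers the barrier in 31, raises it in 34 and leaves it about the same in 35: this step belongs to the 34 with the higher barrier; in SMD acetonitrile raises this step's barrier.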